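The vinyl member: `C=C[C:4]#[N+:5][O-:2].CCN(C)[C:8]#[N:9]>>C=C[c:4]1[n:5][o:2][c:8](N(C)CC)[n:9]1`. The trifluoromethyl member: `FC(F)(F)[C:4]#[N+:5][O-:2].CCN(C)[C:8]#[N:9]>>CCN(C)[c:8]1[o:2][n:5][c:4](C(F)(F)F)[n:9]1`. The pair shown is made of two reactions of a single class: each time, from left to right as drawn, a 1,3-dipolar cycloaddition of a nitrile oxide to a cyano group.

The single change between the two members is one group: vinyl in the vinyl member, trifluoromethyl in the trifluoromethyl member. On the left-hand side of each reaction stand two separate molecules. One is the nitrile oxide, the chain C4, N5, O2 with a positive formal charge on N5 and a negative one on O2. The other is the partner with the cyano group, C8 and N9, where C8 is attached to an amino nitrogen with an ethyl and a methyl group. On the right-hand side stands one neutral molecule, a five-membered ring of C4, N5, O2, C8 and N9. The right-hand side has two bonds that the left-hand side lacks: C4-N9 and O2-C8, which close the ring. Neither reaction separates two bonded atoms outright; what is gone is the triple bond in C4-N5 and in N9-C8, both ring bonds on the right-hand side, and the two formal charges. The changed group stands on C4 itself, an atom whose bonds change: on the left-hand side C4 is the nitrile oxide carbon, on the right-hand side the ring carbon between N5 and N9.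

Either member's reaction energy is a difference between the separate, relaxed molecules of the two sides: right-hand side less left-hand side; reaction energies are ranked with their signs, the more negative being the lower, and not ranked at 1.0 kcal/mol or less apart; the reaction energies compared are electronic ones, for the gas phase; reactants and products keep the structures optimised at B3LYP-D3(BJ)/def2-SVP, at whichever level their energy is computed. At M06-2X/def2-TZVP, -65.5 kcal/mol is computed as the reaction energy of the vinyl member, -71.3 kcal/mol as that of the trifluoromethyl member: a difference of 5.8 kcal/mol, and the trifluoromethyl member lies lower. For the reaction energy at ωB97M-V/def2-TZVP the calculation returns -69.9 kcal/mol for the vinyl member and -74.4 kcal/mol for the trifluoromethyl member: the trifluoromethyl member is lower in reaction energy by 4.5 kcal/mol. Subtracting the vinyl member's reaction energy from the trifluoromethyl member's gives the energy of a formal exchange: the trifluoromethyl member's reaction forwards, the vinyl member's backwards. Putting ωB97M-V/def2-TZVP in place of M06-2X/def2-TZVP shifts the vinyl member's reaction energy by -4.4 kcal/mol and the trifluoromethyl member's by -3.1 kcal/mol: the difference goes from -5.8 kcal/mol to -4.5 kcal/mol, a change of 1.3 kcal/mol. Within the class (60 counted pairs from 45 reactions), signs aside, the median is 3.9 kcal/mol for a reaction energy's shift and 0.5 kcal/mol for a difference's change, and 1.3 kcal/mol bounds the change in eight pairs out of ten; for the 39 pairs that can be ranked at M06-2X/def2-TZVP, the ranking at ωB97M-V/def2-TZVP is the same in 38, reversed in none and too close to call in 1; this pair is one of the pairs counted for the class. If a further pair from the class is to be judged, the difference at M06-2X/def2-TZVP is kept as the estimate at ωB97M-V/def2-TZVP, with 1.3 kcal/mol either way covering eight cases out of ten; the lower member stays the lower in 38 of 39 pairs that can be ranked; single reaction energies are shifted at least twice as much, 3.9 kcal/mol against 0.5 kcal/mol in the median; the 1.3 kcal/mol reflects how the differences scatter, not how accurate either level is. For this pair the rule is off by 1.3 kcal/mol, a miss within the 1.3 kcal/mol that covers eight pairs in ten; the ranking is the same both times: the trifluoromethyl member lies lower at M06-2X/def2-TZVP and at ωB97M-V/def2-TZVP.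

How often such an estimate holds was counted on some computed cases of the class; for further cases it may hold less often.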